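Question: for the ring closure `C/[N:7]=[C:8](C)/[C:5](N)=[CH:9]\N>>C[N:7]1[C:8](C)=[C:5](N)[C@@H:9]1N`, describe from the structures which bonds change, then follow the calculated path from the reactant end to the product end and state where the transition state lies and how high the barrier is.

Answer. The reactant `C/[N:7]=[C:8](C)/[C:5](N)=[CH:9]\N` is an open chain of four reacting atoms, N7, C8, C5 and C9, joined in that sequence. N7 is an imine nitrogen and carries a methyl group. C8, its double-bond partner, carries a second methyl group and is linked by a single bond to C5. C5 bears an amino group and is double-bonded to C9. C9 is the chain end; it holds one hydrogen and another amino group. In the product `C[N:7]1[C:8](C)=[C:5](N)[C@@H:9]1N` the same four atoms make up a four-membered ring, and every substituent is still on the atom where it began. C9 now has four different neighbours and is a stereocentre.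

Comparing the two drawings gives the list of changes. C9-N7 forms and closes the ring. C5-C9 drops to a single bond. C5-C8 rises to a double bond. C8-N7 drops to a single bond. So one new bond is made between the chain ends, and the two double bonds of the chain are exchanged for one double bond in the middle. The reacting atoms form a ring of four atoms in the transition state.

Three things are open. Do these four changes occur in one stage or in several? Where on the path does the transition state lie? How high is the barrier?

Two conventions are needed for what comes next. For the energies, barriers are counted from the minimum at the reactant end of the path; unless something else is named they are given in electronic energy, in the gas phase, at B3LYP-D3(BJ)/def2-SVP. For the bonding, by bond order is meant the Wiberg bond order in the IAO basis, by charge the IAO charge.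

On the course of the changes, the calculation finds that along the path the bonds change in one stage.

The quantity to watch along the path is the separation between the two chain ends, C9 and N7, along with the bond order between them and the energy at that place. The calculation gives a point on the reactant side of the summit: 24% into the stretch of the path in which the bonds change, the electronic energy at B3LYP-D3(BJ)/def2-SVP in the gas phase stands at 42.7 kcal/mol above the minimum at the reactant end of the path; C9-N7 is 2.37 Å long (bond order 0.21).

Next comes the location of the summit itself. According to the calculation, the transition state comes at 45% of the stretch of the path in which the bonds change. In terms of bond progress, judged by how far the bond changes have come, the transition state is early. As for the new bond, C9-N7 reaches half of its change at 53% of the stretch of the path in which the bonds change.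

How high is the summit? The calculation yields a barrier of 47.3 kcal/mol in electronic energy above the minimum at the reactant end of the path at B3LYP-D3(BJ)/def2-SVP in the gas phase. An energy evaluation with a second method on the same geometries yields a barrier of 47.1 kcal/mol in electronic energy above the minimum at the reactant end of the path at ωB97M-V/def2-TZVP//B3LYP-D3(BJ)/def2-SVP in the gas phase.

What remains is the product end of the path, where the four-membered ring is to be inspected: how long is the ring-closing bond there, what is its bond order, and where does the energy stand? The calculation gives this answer for the closing section: 99% into the stretch of the path in which the bonds change, the electronic energy at B3LYP-D3(BJ)/def2-SVP in the gas phase stands at 30.6 kcal/mol above the minimum at the reactant end of the path; C9-N7 is 1.60 Å long (bond order 0.85).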